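`CS(=O)(=O)[C:3]([CH:9]=[CH2:7])=[CH2:1].O=C1NC(=O)[CH:2]=[CH:4]1`

A methylsulfonyl group sits on C3 of `C=CC(=C)S(C)(=O)=O`, and a carbonyl group sits next to each of C2 and C4 in `O=C1C=CC(=O)N1`; the reaction as drawn is `CS(=O)(=O)[C:3]([CH:9]=[CH2:7])=[CH2:1].O=C1NC(=O)[CH:2]=[CH:4]1>>CS(=O)(=O)[C:3]1=[CH:9][CH2:7][C@H:4]2C(=O)NC(=O)[C@H:2]2[CH2:1]1`. The step drawn here, read from left to right, is a Diels-Alder reaction.

On the left, the sulfonyl-bearing molecule is a chain of four carbons. C3-C1 and C7-C9 are its two double bonds, and the single bond C9-C3 joins them. C1 and C7 are methylene ends, and C9 carries one hydrogen. C3 is bonded to the sulfur, which also holds two oxygens and a methyl group. The other molecule is maleimide, a five-membered ring of four carbons and one nitrogen, with the nitrogen between the two carbonyl carbons. C2 and C4 share the double bond of that ring, and each carries one hydrogen.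

On the right stands one molecule, `CS(=O)(=O)[C:3]1=[CH:9][CH2:7][C@H:4]2C(=O)NC(=O)[C@H:2]2[CH2:1]1`, in which a six-membered ring is fused to the five-membered imide ring. Two bonds form: C7-C4 and C1-C2 are the new bonds. The new ring runs through C1, C3, C9, C7, C4 and C2. C3-C1 drops to a single bond, C7-C9 drops to a single bond, and C4-C2 drops to a single bond. C9-C3 rises to a double bond, and the methylsulfonyl group stands on C3 at one end of it. C1 and C7 are now methylene groups of the new ring. C2 and C4 are the two carbons shared by both rings, and each is drawn as a stereocentre bearing one hydrogen and a carbonyl carbon.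

The two levels differ in how the energy is computed, not in the structures: the geometries are those of B3LYP-D3(BJ)/def2-SVP; the comparison is of electronic energies in the gas phase; a reaction energy is the difference between the separate, relaxed molecules of the two sides. The reaction energy of this step is -44.8 kcal/mol at B3LYP/def2-SVP, -54.2 kcal/mol at B3LYP-D3(BJ)/def2-SVP; the shift is -9.4 kcal/mol. In this class, with 4,069 steps counted, the shift has its median at -9.3 kcal/mol; -11.3 kcal/mol to -7.7 kcal/mol holds eight of ten; this step, one of those counted, lies inside that span. With a further step of this class in hand, the class's rule gives that step's reaction energy at B3LYP-D3(BJ)/def2-SVP as the one at B3LYP/def2-SVP less 9.3 kcal/mol, usually to within 2.0 kcal/mol (how far that span reaches from its median); it is the shift's spread that the margin measures: how near either level comes to the true value is another matter. This step by the rule: -44.8 kcal/mol less 9.3 kcal/mol comes to -54.1 kcal/mol; the value computed at B3LYP-D3(BJ)/def2-SVP is -54.2 kcal/mol; the difference, 0.1 kcal/mol, is inside the margin.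

How often such an estimate holds was counted on some computed cases of the class; for further cases it may hold less often.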